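What barrier and what transition state belong to the step `C1C[N+:7]([O-:6])=[CH:4]C1.FC(F)C[C:9]#[CH:2]>>FC(F)C[C:9]1=[CH:2][C@@H:4]2CCC[N:7]2[O:6]1`?

The forecaster thought first of the ring that carries the nitrone, which it pictured as locked in a reactive geometry with no rotational freedom to lose.

The step drawn here, read from left to right, is a 1,3-dipolar cycloaddition of a nitrone to an alkyne.

Here partner A is `[O-:6][N+:7]1=[CH:4]CCC1`, which bears C4, O6 and N7, and partner B is `[CH:2]#[C:9]CC(F)F`, which bears C2 and C9. In partner A, C4 is doubly bonded to N7, N7 also carries O6, and the formal charges sit on N7 and O6. In partner B, C2 is the terminal alkyne carbon, and C9 bears the difluoroethyl chain. Two bonds form, C4-C2 and O6-C9. C4-N7 drops to a single bond. C2-C9 is drawn triple in partner B and double in the product. The product holds a new five-membered ring made of C4, C2, C9, O6 and N7, and this ring shares an edge with the old one.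

The forecaster reasoned that the difluoroethyl group should make the alkyne a little more receptive to the nitrone than a plain alkyl alkyne. It argued that this group and the locked ring should keep the barrier in check. The forecaster expected the new carbon-carbon double bond to make the reaction strongly exothermic. The forecaster inferred that such a reaction should have an early transition state with both new bonds still long. The forecaster mistook the nitrone carbon for the nucleophilic end, which in a nitrone is the oxygen, and so thought that attack from this carbon should lead. It expected the carbon-carbon bond to be the more developed one, and it expected the carbon-oxygen bond at the substituted alkyne carbon to trail.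

Now to the calculation, where the path runs in one stage. For all that comes next, the level is ωB97M-V/def2-TZVP//B3LYP-D3(BJ)/def2-SVP in the gas phase, the energies are given in electronic energy with zero-point energy and a barrier is counted from the separated molecules, unless something else is named. The optimised saddle point has a single imaginary frequency of 423i cm-1. Within that vibration, of the stretching of the two forming bonds in the imaginary mode, C4-C2 makes up 60%.

The new carbon-carbon link stands with C4-C2 at 2.13 Å at the transition state, and the forecast of 2.20 Å for C4-C2 proved 0.07 Å too long, which counts as a hit. Across the ring, the structure has O6-C9 at 2.18 Å; the forecast of 2.35 Å for O6-C9 proved 0.17 Å too long. For comparison, the finished ring has C4-C2 at 1.50 Å at the product end of the path and O6-C9 at 1.36 Å.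

Lengths alone leave the electronic side of the structure open. The charges are IAO charges and the bond orders are of Wiberg's kind, in the IAO basis, at B3LYP-D3(BJ)/def2-SVP. The two forming bonds carry a C4-C2 bond order of 0.37 at the transition state and an O6-C9 bond order of 0.29. Among the bonds already present, the saddle point has a C4-N7 bond order of 1.35, a C2-C9 bond order of 2.49 and an O6-N7 bond order of 1.23. C4-C2 stands at 37% of its change in bond order, and O6-C9 stands at 27% of its change in bond order. The two forming bonds have made 32% of their change in bond order on average. As for where the saddle point lies on the path, the blind forecast that the transition state would be early holds: this is an early transition state.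

What remains is the energy. Reaching this geometry has a price for each molecule: the electronic distortion energy of partner B at B3LYP-D3(BJ)/def2-SVP in the gas phase, 11.4 kcal/mol, is smaller than that of partner A, 14.2 kcal/mol. Once distorted, the two partners meet with an electronic interaction energy of -21.7 kcal/mol between the two distorted partners at the transition state at B3LYP-D3(BJ)/def2-SVP in the gas phase. The plain electronic figure from the geometry calculation is a barrier that comes to 4.0 kcal/mol above the separated molecules, in electronic energy at B3LYP-D3(BJ)/def2-SVP in the gas phase. The answer to the question is a barrier that comes to 11.0 kcal/mol above the separated molecules, in electronic energy with zero-point energy at ωB97M-V/def2-TZVP//B3LYP-D3(BJ)/def2-SVP in the gas phase. The blind forecast of 14.0 kcal/mol for the barrier in electronic energy with zero-point energy above the separated molecules at ωB97M-V/def2-TZVP//B3LYP-D3(BJ)/def2-SVP in the gas phase proved 3.0 kcal/mol too high.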